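`C/[CH:5]=[CH:6]/[CH:1]=[CH:2]/Cl.FC[CH:7]=[O:3]`

The question is what exchanging the fluorine on the aldehyde partner for a 4-chlorophenyl ring does to the barrier and the transition state of this cycloaddition. At the two ends of the diene, C2 carries the chlorine and C5 the methyl group, as the fluoro member shows: `C/[CH:5]=[CH:6]/[CH:1]=[CH:2]/Cl.FC[CH:7]=[O:3]>>C[C@@H:5]1[CH:6]=[CH:1][C@H:2](Cl)[O:3][C@H:7]1CF`. The 4-chlorophenyl member shares that diene: `C/[CH:5]=[CH:6]/[CH:1]=[CH:2]/Cl.Clc1ccc(C[CH:7]=[O:3])cc1>>C[C@@H:5]1[CH:6]=[CH:1][C@H:2](Cl)[O:3][C@H:7]1Cc1ccc(Cl)cc1`. The carbonyl carbon C7 carries a methylene carbon, and this carbon bears the varied group. The change therefore stands next to C7, on an atom that itself gains no bond. C5-C7 and C2-O3 form and close a ring of six atoms. C7-O3, C5-C6 and C1-C2 drop to single bonds, and C6-C1 rises to a double bond.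

From these structures the forecaster reasoned that the aldehyde would be the electrophilic partner. Anything that takes electrons from C7 should lower the barrier. The forecaster expected the fluorine to pull density from C7 through the sigma bonds and to make C7 a better acceptor. The 4-chlorophenyl ring should do this to a lesser degree. The forecaster concluded that the fluoro member would have the lower barrier, and it guessed a size for the gap as well.

The level is ωB97M-V/def2-TZVP//B3LYP-D3(BJ)/def2-SVP in the gas phase, the energies are given in electronic energy and a barrier is counted from the separated molecules, unless something else is named. On the order of the two members, the blind forecast that the fluoro member would have the lower barrier does not hold: the barrier in electronic energy above the separated molecules at ωB97M-V/def2-TZVP//B3LYP-D3(BJ)/def2-SVP in the gas phase for the 4-chlorophenyl member, 23.7 kcal/mol, is lower than that for the fluoro member, 25.7 kcal/mol. As for the size of the gap, the blind forecast of 1.5 kcal/mol for the gap by which the fluoro member would lie below the other, both barriers taken in electronic energy above the separated molecules at ωB97M-V/def2-TZVP//B3LYP-D3(BJ)/def2-SVP in the gas phase, came out 3.5 kcal/mol too large. In the calculation, the barrier in electronic energy above the separated molecules at ωB97M-V/def2-TZVP//B3LYP-D3(BJ)/def2-SVP in the gas phase of the 4-chlorophenyl member lies 2.0 kcal/mol below that of the fluoro member.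

Now the transition state of each member, which is exo, with the reacting atoms in a ring of six. The varied group stands nearest to C7. The bond to ask about next is C5-C7, and then C2-O3. Bond orders are Wiberg bond orders in the IAO basis, at B3LYP-D3(BJ)/def2-SVP. Set beside each other, the two members are about the same in the C5-C7 distance, the C2-O3 distance, the share of its change in bond order that C5-C7 has made and the share of its change in bond order that C2-O3 has made, all at the transition state. For the position on the path, the transition state is central in both members. At the end of the step, the reaction energy in electronic energy between the separate, relaxed molecules of the two sides at ωB97M-V/def2-TZVP//B3LYP-D3(BJ)/def2-SVP in the gas phase for the fluoro member, -33.3 kcal/mol, and that for the 4-chlorophenyl member, -32.7 kcal/mol, are about the same. Last comes the geometry's own level, where the barrier in electronic energy above the separated molecules at B3LYP-D3(BJ)/def2-SVP in the gas phase for the 4-chlorophenyl member, 18.1 kcal/mol, is lower than that for the fluoro member, 19.3 kcal/mol.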